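Two partners, and I start with what hangs on the reacting atoms. The first is `Fc1ccc([N:1]=[N+:8]=[N-:6])cc1`. Its three-nitrogen chain is tied to a benzene ring through N1, the middle atom N8 carries the formal plus charge, and the outer atom N6 carries the formal minus charge. A fluorine sits on the ring, para to the carbon that holds N1. The second partner is `COC(=O)OC[C:7]#[CH:5]`. Its triple bond runs between C5 and C7. C5 is the open end of that bond and carries one hydrogen. C7 carries a methylene group, and the oxygen on that methylene leads to a carbonate group that ends in a methoxy group.

The whole step as drawn is `Fc1ccc([N:1]=[N+:8]=[N-:6])cc1.COC(=O)OC[C:7]#[CH:5]>>COC(=O)OC[c:7]1[n:6][n:8][n:1](-c2ccc(F)cc2)[cH:5]1`. The step drawn here, read from left to right, is a 1,3-dipolar cycloaddition of an azide to an alkyne.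

Two bonds form, N1-C5 and N6-C7. The product as drawn holds a five-membered ring of three nitrogens and two carbons. In that ring N1 keeps the fluorinated benzene ring and has C5 as a neighbour, and C5 keeps its hydrogen. N6 has C7 as a neighbour, and C7 keeps the methylene side chain. N8 stands between N1 and N6. The fluorinated ring and the side chain end up on N1 and C7, with C5 between them. The formal charges on N8 and N6 are absent from the product as drawn.

Now to the calculation, and to what its numbers mean. Unless something else is named, an energy here is an electronic energy at B3LYP-D3(BJ)/def2-SVP in the gas phase and a barrier is counted from the complex of the two partners. Bond orders are Wiberg bond orders in the IAO basis and charges are IAO charges. The path runs in one stage.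

Where does the transition state lie? In the calculation, 31% of the stretch of the path in which the bonds change lies before the transition state. The atoms to watch are N1 with C5 and N6 with C7: the point at 31% of the stretch of the path in which the bonds change has an electronic energy at B3LYP-D3(BJ)/def2-SVP in the gas phase of 21.7 kcal/mol above the complex of the two partners, with 2.18 Å for N1-C5 (bond order 0.28), 2.18 Å for N6-C7 (0.29).

How high is the climb? The calculation arrives at a barrier that comes to 21.7 kcal/mol above the complex of the two partners, in electronic energy at B3LYP-D3(BJ)/def2-SVP in the gas phase. Beside that barrier stands a barrier that comes to 24.5 kcal/mol above the complex of the two partners, in electronic energy at ωB97M-V/def2-TZVP//B3LYP-D3(BJ)/def2-SVP in the gas phase.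

How far have the forming bonds come at the transition state? Early or late is judged here by the bond orders: on average the two forming bonds have come 22% of their way at the transition state (early under 40%, late over 60%), which makes it early; the place on the way, in per cent of the stretch, is a second measure.

Then N1-C5 and N6-C7 once more: the point at 98% of the stretch of the path in which the bonds change has an electronic energy at B3LYP-D3(BJ)/def2-SVP in the gas phase of 42.0 kcal/mol below the complex of the two partners, with 1.45 Å for N1-C5 (bond order 1.16), 1.40 Å for N6-C7 (1.25).

The point at 98% of that stretch is not the path's end: its energy stands 22.1 kcal/mol above the minimum at the product end of the path. The step has a -64.1 kcal/mol reaction energy between the minima at the two ends of the path, in electronic energy at B3LYP-D3(BJ)/def2-SVP in the gas phase.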